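How high is the barrier of this step, and how much room do I leave for the next step of its kind?

Start with the groups on the reacting atoms, as the structures draw them: `C[B:3](C)[CH2:9][C:7](C1OCCO1)=[O:1]>>C[B:3](C)[O:1][C:7](C1OCCO1)=[CH2:9]`. The step drawn here, read from left to right, is a 1,3-shift of boron from carbon to oxygen in an alpha-boryl ketone.

Boron, B3, bears two methyl groups and a third carbon, the methylene carbon C9, and these three carbons are all it is bonded to. C9 carries two hydrogens and is joined on its other side to C7. C7 is the carbonyl carbon: it holds O1 by a double bond, and its third neighbour is a ring carbon. That ring is a dioxolane, five atoms in all, three carbons and two oxygens, and the carbon bonded to C7 stands between the two ring oxygens and bears one hydrogen. The reactant is neutral, and no atom in it carries a formal charge. The four labelled atoms form one open chain, B3, C9, C7, O1, with boron at one end and oxygen at the other.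

Read from left to right, B3-C9 breaks and B3-O1 forms, so boron exchanges its bond to carbon for a bond to oxygen at the other end of that chain. C9-C7 rises to a double bond, and C7-O1 drops to a single bond. The two methyl groups stay on boron, and the dioxolane ring is drawn alike on both sides. In the product, C9 is the terminal methylene carbon of the new double bond, C7 bears O1 and the dioxolane ring beside that double bond, and O1 bears boron with its two methyl groups.

Both barriers are electronic energies in the gas phase, counted from the reactant at its lowest located minimum, on geometries from B3LYP-D3(BJ)/def2-SVP. From M06-2X/def2-TZVP to ωB97M-V/def2-TZVP this step's barrier goes from 13.5 kcal/mol to 14.8 kcal/mol: by +1.3 kcal/mol. The 50 steps of its class computed alike show +0.5 kcal/mol in the median for that change, eight of ten between +0.1 kcal/mol and +1.0 kcal/mol: this step lies over the upper end of that span. Between M06-2X/def2-TZVP and ωB97M-V/def2-TZVP the class's median move is small, +0.5 kcal/mol: on a next step of this class computed alike it is the allowance that counts: 0.5 kcal/mol around the barrier at M06-2X/def2-TZVP with the median added, as in eight of ten or more of these steps. For this step the sum did not come within the allowance: 14.0 kcal/mol, 0.8 kcal/mol from its barrier at ωB97M-V/def2-TZVP; without the median added the miss is 1.3 kcal/mol; this step is one of the 50 steps counted.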